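`CO/[CH:4]=[CH:6]/[CH:7]=[CH2:1].C[N:3]=[O:5]`

Look for C1-N3 and C4-O5, the two bonds to be made, in this reaction: `CO/[CH:4]=[CH:6]/[CH:7]=[CH2:1].C[N:3]=[O:5]>>CO[C@H:4]1[CH:6]=[CH:7][CH2:1][N:3](C)[O:5]1`. As drawn, from left to right, this step is a hetero-Diels-Alder reaction of a diene with a heterodienophile.

What are the two molecules? The diene is a chain of four carbons, C4, C6, C7 and C1, with double bonds at C4-C6 and C1-C7. The heterodienophile has a double bond between N3 and O5. What sits at the reacting atoms? C4 carries a methoxy group and one hydrogen, C1 is a methylene end, N3 carries a methyl group, and O5 is bonded to N3 alone. Which other bonds change? You can read them off the drawing: C4-C6, C1-C7 and N3-O5 each drop to a single bond, and C7-C6 rises to a double bond. What is new in the product? C1-N3 and C4-O5 close a six-membered ring, where C4 now bears O5 beside its methoxy group.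

In this class two molecules meet at the saddle point; its barriers here are measured from the separated molecules, at B3LYP-D3(BJ)/def2-SVP, gas phase, on that level's own geometries and harmonic frequencies. Vibrations keep half a quantum each even at absolute zero: the zero-point energy; its change on the way to the saddle point goes into the barrier. This step's barrier is 2.8 kcal/mol in electronic energy and 4.9 kcal/mol with zero-point energy: a correction of +2.1 kcal/mol. The class is counted over 630 steps: their median correction is +2.0 kcal/mol, and four in five of them fall between +1.4 kcal/mol and +2.5 kcal/mol; the step told here lies inside that range. On a further step of the class add 2.0 kcal/mol to the electronic barrier and keep a margin of 0.6 kcal/mol: that held in at least four of five counted steps. Tried on this step: 2.8 kcal/mol and 2.0 kcal/mol add up to 4.8 kcal/mol; the calculation gives 4.9 kcal/mol: 0.1 kcal/mol off, inside the margin. This step's electronic barrier is better taken from ωB97M-V/def2-TZVP, which on the same geometries gives 12.3 kcal/mol.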